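`C[C:8]#[N+:7][O-:2].O=C1C=C(F)C(=O)[CH:6]=[CH:4]1`

Two bonds have to be made here, C8-C4 and O2-C6, and no bond breaks outright. In the same step the C8-N7 triple bond drops to a double bond and the C4-C6 double bond drops to a single bond. The labelled reaction is `C[C:8]#[N+:7][O-:2].O=C1C=C(F)C(=O)[CH:6]=[CH:4]1>>C[C:8]1=[N:7][O:2][C@H:6]2C(=O)C(F)=CC(=O)[C@@H:4]12`. One partner is acetonitrile oxide, `C[C:8]#[N+:7][O-:2]`, a chain of three heavy atoms, C8, N7 and O2, with a methyl group on C8. As drawn, N7 carries a formal positive charge and O2 a formal negative charge. The N7-O2 link is drawn single in this molecule and in the product. The other partner is a fluorinated para-benzoquinone, `O=C1C=C(F)C(=O)[CH:6]=[CH:4]1`: a ring of six carbons with two carbonyl carbons, separated on each side by two ring carbons, and two carbon-carbon double bonds. One of these double bonds is C4-C6, whose two carbons each carry one hydrogen. The other has fluorine on one end and hydrogen on the other, so fluorine stands on neither C4 nor C6. Each of C4 and C6 has a carbonyl carbon as ring neighbour. The carbonyl carbon next to C6 is also bonded to the fluorine-bearing carbon, and the one next to C4 to the ring carbon bearing hydrogen. At the transition state the reacting atoms form a ring of five atoms: C8, N7, O2, C6 and C4. The product, `C[C:8]1=[N:7][O:2][C@H:6]2C(=O)C(F)=CC(=O)[C@@H:4]12`, is bicyclic: an isoxazoline ring of five atoms shares its C4-C6 edge with a carbocycle of six atoms. In the isoxazoline, C8 keeps the methyl group, and O2 links N7 to C6. The carbocycle holds both carbonyl groups and the remaining carbon-carbon double bond with its fluorine, all outside the isoxazoline ring. C4 and C6 each keep one hydrogen and are drawn as stereocentres. The carbonyl carbon attached to C6 still neighbours the fluorine-bearing carbon. For this reaction's class there is a card, counted over 54 reactions that we computed ourselves; as drawn, each is a 1,3-dipolar cycloaddition of a nitrile oxide to an alkene, and each has a path that joins its two ends; all of them pair a nitrile oxide with a doubly activated cyclic alkene. Energies are electronic energies at ωB97M-V/def2-TZVP//B3LYP-D3(BJ)/def2-SVP in the gas phase; a barrier counts from the separated molecules. Eight of ten barriers of the card lie between 5.1 kcal/mol and 12.6 kcal/mol; the median is 7.4 kcal/mol. With each member left out in turn, the median of the others misses its barrier by 2.3 kcal/mol on the mean and comes within two kcal/mol for 56% of them. For this reaction the estimate, the median of the other members, is 7.3 kcal/mol. Calculated, the barrier is 7.6 kcal/mol. Among the card's barriers this one lies inside the span that holds eight of ten. At 0.3 kcal/mol too low, the estimate's miss is smaller than the card's mean error of 2.3 kcal/mol. At the saddle point, C8-C4: between 2.11 Å and 2.24 Å in eight of ten of the card's reactions, 2.17 Å by the card's estimate, 2.13 Å in the calculation; O2-C6: between 2.20 Å and 2.38 Å in eight of ten of the card's reactions, 2.29 Å by the card's estimate, 2.24 Å in the calculation. As judged by how far its bonds have changed, the saddle point is early.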